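Here is the reaction we take apart today, as drawn: `O=C1CC[N+:9](=[CH2:6])[N-:3]1.C[C:2]#[C:1]CC#N>>C[C:2]1=[C:1](CC#N)[N:3]2C(=O)CC[N:9]2[CH2:6]1`. Begin with the left-hand reactant and read it atom by atom. It is a five-membered ring. N3 carries the formal negative charge, and its neighbours in the ring are N9 and the carbonyl carbon. N9 carries the formal positive charge. Besides N3, it is bonded to a ring methylene and, by a double bond, to C6, a methylene end outside the ring. Now turn to the right-hand reactant, where the triple bond runs between C2 and C1. C2 bears a methyl group. C1 bears a methylene group, and that methylene carries the cyano group. On the product side, C2 keeps its methyl group, C1 keeps the methylene with the cyano group, and N3 keeps the carbonyl carbon as its neighbour.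

As drawn, from left to right, this step is a 1,3-dipolar cycloaddition of an azomethine imine to an alkyne.

Compare the two sides and you can write down what has to change. C6-C2 forms, and N3-C1 forms. C6-N9, drawn double on the left, drops to a single bond. C2-C1, drawn triple on the left, stands as a double bond on the right. The product holds two five-membered rings that share the nitrogen-nitrogen bond.

That is all the drawing gives you; from here on the calculation speaks. Unless something else is named, an energy here is an electronic energy at B3LYP-D3(BJ)/def2-SVP in the gas phase and a barrier is counted from the complex of the two partners. The bond orders are of Wiberg's kind, in the IAO basis. Keep your eye on two pairs of atoms, C6 with C2 and N3 with C1. 2% into the stretch of the path in which the bonds change, the electronic energy at B3LYP-D3(BJ)/def2-SVP in the gas phase stands at 9.3 kcal/mol above the complex of the two partners; C6-C2 is 2.66 Å long (bond order 0.06), N3-C1 is 2.63 Å long (0.05).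

Where does the transition state lie? The transition state lies at 36% of the stretch of the path in which the bonds change.

How high does it stand? The computed climb comes out as a 17.3 kcal/mol barrier above the complex of the two partners, in electronic energy at B3LYP-D3(BJ)/def2-SVP in the gas phase. Beside it stands a 20.6 kcal/mol barrier above the complex of the two partners, in electronic energy at ωB97M-V/def2-TZVP//B3LYP-D3(BJ)/def2-SVP in the gas phase.

How far have the two forming bonds come at that point? At the transition state the two forming bonds stand, on average, at 29% of their change in bond order; under 40% counts as early and over 60% as late, so it is early; the per cent of the stretch measures something else, the place on the way. Along the path the bonds change in one stage.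

Now look again at C6-C2 and N3-C1, beyond the transition state. 97% into the stretch of the path in which the bonds change, the electronic energy at B3LYP-D3(BJ)/def2-SVP in the gas phase stands at 30.5 kcal/mol below the complex of the two partners; C6-C2 is 1.53 Å long (bond order 0.97), N3-C1 is 1.53 Å long (0.96). Mind you, the point at 97% of that stretch is not the path's end: its energy stands 18.2 kcal/mol above the minimum at the product end of the path. The calculation gives a reaction energy that comes to -48.7 kcal/mol between the minima at the two ends of the path, in electronic energy at B3LYP-D3(BJ)/def2-SVP in the gas phase.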